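`C=C/[C:6](C)=[N:2]\[CH:9](N)[OH:4]`

Question: how does the hydroxyl oxygen O4 travel from C9 to C6 in `C=C/[C:6](C)=[N:2]\[CH:9](N)[OH:4]`, where on the path do the two carbon-oxygen bonds change, and how high is the barrier?

Start with the groups around the reacting atoms. C9 carries the hydroxyl oxygen O4, an amino group, one hydrogen and the nitrogen N2. N2 is joined by a double bond to C6, and C6 carries a methyl group and a vinyl group. In the product `C=C[C:6](C)(/[N:2]=[CH:9]/N)[OH:4]` the oxygen sits on C6. The bond C6-O4 forms and the bond C9-O4 breaks. C6-N2 drops to a single bond, while C9-N2 rises to a double bond. The atoms C6, N2, C9 and O4 make up a ring of four atoms at the transition state.

What would one expect from these structures alone? The forecaster reasoned that nothing beyond this exchange changes, so the passage should run without an intermediate. The forecaster argued that the lone pair of the amino group could push electron density toward C9 as the oxygen departs. Loosening the bond at C9 should therefore be cheap and start ahead of the new bond at C6. The forecaster thought that the vinyl group conjugates with the imine and that this conjugation would be lost when C6 becomes saturated. The product was thus expected to be not much more stable than the reactant, and the saddle point should then sit near the middle of the path. The forecaster judged a four-membered ring with charge separation and an unassisted leaving hydroxyl to be costly, and it thought that the amino group and the nitrogen lone pair would ease this cost.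

Now follow the path from the reactant end. Two conventions come in here: bond orders are Wiberg bond orders in the IAO basis, and the level is B3LYP-D3(BJ)/def2-SVP in the gas phase and the energies are given in electronic energy, unless something else is named; a barrier is counted from the minimum at the reactant end of the path. Look at the two distances from O4 to its carbon neighbours where the bond changes open: at 1% of the stretch of the path in which the bonds change the electronic energy at B3LYP-D3(BJ)/def2-SVP in the gas phase is 20.5 kcal/mol above the minimum at the reactant end of the path, with C6-O4 at 2.41 Å (bond order 0.03), C9-O4 at 1.54 Å (0.83). Next, look for the top of the profile, where O4 stands between its two carbons. The calculation locates it precisely: the transition state lies at 49% of the stretch of the path in which the bonds change. Regarding its position, the blind forecast that the transition state would be central holds: judged by how far the bond changes have come, the transition state is central. How do the two carbon-oxygen bonds compare there? C9-O4 is further along than C6-O4 at the transition state. As to the sequence, the blind forecast that C9-O4 would change before C6-O4 along the path holds: along the path C9-O4 changes before C6-O4.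

The climb to this point comes out as a 46.5 kcal/mol barrier in electronic energy above the minimum at the reactant end of the path at B3LYP-D3(BJ)/def2-SVP in the gas phase. A single-point energy on the same geometries yields a 48.0 kcal/mol barrier in electronic energy above the minimum at the reactant end of the path at ωB97M-V/def2-TZVP//B3LYP-D3(BJ)/def2-SVP in the gas phase. On the height, the blind forecast of 38.0 kcal/mol for the barrier in electronic energy above the minimum at the reactant end of the path at B3LYP-D3(BJ)/def2-SVP in the gas phase was 8.5 kcal/mol too low.

Beyond the top, watch the same two distances again at the product end of the stretch: at 100% of the stretch of the path in which the bonds change the electronic energy at B3LYP-D3(BJ)/def2-SVP in the gas phase is 14.3 kcal/mol above the minimum at the reactant end of the path, with C6-O4 at 1.55 Å (bond order 0.85), C9-O4 at 2.33 Å (0.04). The blind forecast that the path would run in one stage holds: the path has a single stage.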